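In the alkene of the step `[N-:5]=[N+:2]=[O:3].CCOC(=O)[CH:9]=[C:7](C)C>>CCOC(=O)[C@H:9]1[N:5]=[N:2][O:3][C:7]1(C)C`, two methyl groups sit on C7, while C9 bears one hydrogen and an ethyl ester group, attached through its carbonyl carbon. The step drawn here, read from left to right, is a 1,3-dipolar cycloaddition of nitrous oxide to an alkene. Nitrous oxide, on the left, is a chain of three atoms with N2 at its centre. N2 carries a formal positive charge and a double bond to each neighbour, N5 carries a formal negative charge, and O3 carries no formal charge. The other molecule on the left is an ester in which the double bond C7-C9 stands next to the carbonyl group. The right side holds one neutral molecule, a five-membered ring that runs O3, N2, N5, C9, C7 and closes back to O3. Two bonds are new on the product side: O3-C7 and N5-C9. O3-N2 drops to a single bond, and C7-C9 drops to a single bond. The double bond of the ring lies between N5 and N2, and the formal charges on these two atoms are gone. Ring oxygen O3 is attached to the carbon that bears the two methyl groups, and N5 is attached to the carbon that bears the ester group. C9 now holds hydrogen, the ester group, N5 and C7, and it is drawn as a stereocentre of one configuration. The energies are electronic, in the gas phase; both levels are run on one set of geometries, from B3LYP-D3(BJ)/def2-SVP; each reaction energy is taken between the separate, relaxed molecules of the two sides. The reaction energy of this step is -3.1 kcal/mol at B3LYP-D3(BJ)/def2-SVP, -9.2 kcal/mol at ωB97M-V/def2-TZVP; the shift is -6.1 kcal/mol. Within the class, over 152 counted steps, the median shift is -5.0 kcal/mol, with eight of ten between -6.2 kcal/mol and -3.9 kcal/mol; this step, one of those counted, lies inside that span. For a further step of this class, take 5.0 kcal/mol off the value at B3LYP-D3(BJ)/def2-SVP, and the result estimates its reaction energy at ωB97M-V/def2-TZVP, give or take 1.2 kcal/mol (how far the span above reaches from its median); it is the shift's spread that the margin measures: how near either level comes to the true value is another matter. Applied to this step, the rule turns -3.1 kcal/mol into -8.1 kcal/mol (less 5.0 kcal/mol); the calculation at ωB97M-V/def2-TZVP has -9.2 kcal/mol; 1.1 kcal/mol apart, inside the margin.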